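Two methyl groups and an oxygen sit on the nitrogen next to the reacting carbons in `C[C:7](C(C(F)(F)F)C(F)(F)F)([CH3:4])[N+:3](C)(C)[O-:1]>>C[C:7](C(C(F)(F)F)C(F)(F)F)=[CH2:4].C[N:3](C)[OH:1]`. As drawn, from left to right, this step is a Cope elimination.

The starting molecule is an amine oxide, with the formal plus charge on N3 and the formal minus charge on O1. O1 has one bond, to N3, and carries no hydrogen. Across N3 stands C7, which is bonded to three carbons: C4, a second methyl carbon, and the carbon of a side chain. That side-chain carbon holds one hydrogen and two trifluoromethyl groups. C4 is a methyl carbon with three hydrogens, and H4 is one of them.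

The product side has two separate molecules, both drawn without formal charges. One is an alkene, in which C4 is a methylene end joined to C7 by a double bond. C7 also bears the methyl group and the side chain here. The other molecule is a hydroxylamine: N3 has three bonds, to its two methyl groups and to O1, and O1 carries the former H4.

Between the two sides, H4-O1 forms, H4-C4 breaks and C7-N3 breaks. H4 passes from C4 to O1. C4-C7 rises to a double bond.

All energies are electronic energies in the gas phase; by reaction energy is meant the difference between the separate, relaxed molecules of the two sides; the geometries come from B3LYP-D3(BJ)/def2-SVP and stay the same at both levels. At B3LYP/def2-SVP this step's reaction energy is -17.5 kcal/mol; at B3LYP-D3(BJ)/def2-SVP it is -6.7 kcal/mol: a shift of +10.8 kcal/mol. For this class (81 counted steps), shifts run from +6.8 kcal/mol to +10.5 kcal/mol in eight cases of ten, with a median of +8.3 kcal/mol; this step, not one of those counted, lies over that span. With a further step of this class in hand, the estimate of the reaction energy at B3LYP-D3(BJ)/def2-SVP is the value at B3LYP/def2-SVP plus 8.3 kcal/mol; 2.2 kcal/mol is the margin, as far as that span reaches from the median; the margin is on the shift between the two levels alone, not on how accurate either level is. This step by the rule: -17.5 kcal/mol plus 8.3 kcal/mol comes to -9.2 kcal/mol; the value computed at B3LYP-D3(BJ)/def2-SVP is -6.7 kcal/mol, a gap of 2.5 kcal/mol, outside the margin; taken over unchanged, the value at B3LYP/def2-SVP would lie 10.8 kcal/mol from the one at B3LYP-D3(BJ)/def2-SVP.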